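`Cl[C:3]#[N+:9][O-:4].COB(OC)[C:8]#[CH:6]`

Which groups sit on the reacting atoms? A chlorine sits on C3, and C3 is triple-bonded to N9. N9 carries a positive formal charge and bears O4, which carries a negative one. A boron with two methoxy groups sits on C8, and C8 is triple-bonded to C6, which bears one hydrogen.

What is drawn is `Cl[C:3]#[N+:9][O-:4].COB(OC)[C:8]#[CH:6]>>COB(OC)[c:8]1[c:3](Cl)[n:9][o:4][cH:6]1`. As drawn, from left to right, this step is a 1,3-dipolar cycloaddition of a nitrile oxide to an alkyne. The bond C3-C8 forms and the bond O4-C6 closes the ring, which holds five atoms in the drawn product. Chlorine stays on C3 and boron stays on C8.

What would one expect from these structures alone? The forecaster reasoned that the chlorine should pull density inductively and lower the orbital energies of the dipole. It expected the vacant orbital on boron to polarize the triple bond. The forecaster assumed that two linear rods would meet with nothing in their way. The forecaster concluded that these features should fix the height of the barrier. The forecaster reasoned that two pi components would be traded for two new sigma bonds and a delocalized ring. It expected energy to be released as the energetic dipole was consumed.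

How high is the barrier? The level is ωB97M-V/def2-TZVP//B3LYP-D3(BJ)/def2-SVP in the gas phase, the energies are given in electronic energy and a barrier is counted from the separated molecules, unless something else is named. The saddle point stands at a barrier of 8.1 kcal/mol in electronic energy above the separated molecules at ωB97M-V/def2-TZVP//B3LYP-D3(BJ)/def2-SVP in the gas phase. The blind forecast of 14.0 kcal/mol for the barrier in electronic energy above the separated molecules at ωB97M-V/def2-TZVP//B3LYP-D3(BJ)/def2-SVP in the gas phase turned out 5.9 kcal/mol too high.

What do the vibrations add? Zero-point energy is the vibrational energy that a molecule keeps even in its lowest state. With this term included, the calculation arrives at a barrier of 8.7 kcal/mol in electronic energy with zero-point energy above the separated molecules at ωB97M-V/def2-TZVP//B3LYP-D3(BJ)/def2-SVP in the gas phase. At B3LYP-D3(BJ)/def2-SVP in the gas phase, electronic energy with zero-point energy in place of electronic energy moves the barrier, counted from the separated molecules, by 0.6 kcal/mol: the two values count as about the same. Enthalpy comes next, with a barrier of 7.9 kcal/mol in enthalpy above the separated molecules at ωB97M-V/def2-TZVP//B3LYP-D3(BJ)/def2-SVP in the gas phase.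

What happens in free energy? The harmonic treatment yields a barrier of 21.5 kcal/mol in free energy (harmonic, 1 atm) above the separated molecules at ωB97M-V/def2-TZVP//B3LYP-D3(BJ)/def2-SVP in the gas phase. At B3LYP-D3(BJ)/def2-SVP in the gas phase, free energy (harmonic, 1 atm) in place of electronic energy raises the barrier, counted from the separated molecules, by 13.4 kcal/mol. The treatment of the low modes leads to a barrier of 21.2 kcal/mol in free energy (low modes after Grimme, 1 atm) above the separated molecules at ωB97M-V/def2-TZVP//B3LYP-D3(BJ)/def2-SVP in the gas phase.

Does the standard state matter? The harmonic treatment now yields a barrier of 19.6 kcal/mol in free energy (harmonic, 1 M) above the separated molecules at ωB97M-V/def2-TZVP//B3LYP-D3(BJ)/def2-SVP in the gas phase. With the low modes treated as well, the saddle point comes out at a barrier of 19.3 kcal/mol in free energy (low modes after Grimme, 1 M) above the separated molecules at ωB97M-V/def2-TZVP//B3LYP-D3(BJ)/def2-SVP in the gas phase.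

Where does the step lead? The two sides show a reaction energy that comes to -91.3 kcal/mol in electronic energy between the separate, relaxed molecules of the two sides at ωB97M-V/def2-TZVP//B3LYP-D3(BJ)/def2-SVP in the gas phase. The blind forecast of -66.0 kcal/mol for the reaction energy in electronic energy between the separate, relaxed molecules of the two sides at ωB97M-V/def2-TZVP//B3LYP-D3(BJ)/def2-SVP in the gas phase turned out 25.3 kcal/mol too high. The path shows a reaction energy that comes to -87.3 kcal/mol in electronic energy between the minima at the two ends of the path at ωB97M-V/def2-TZVP//B3LYP-D3(BJ)/def2-SVP in the gas phase. The same path shows a reaction energy that comes to -81.9 kcal/mol in electronic energy between the minima at the two ends of the path at B3LYP-D3(BJ)/def2-SVP in the gas phase.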